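Start with the smaller partner, `[CH:7]#[N+:3][NH-:8]`. C7 is its carbon end and carries one hydrogen. N8 is its nitrogen end, also with one hydrogen, and it has the formal negative charge. N3 stands between them, joined to both, with the formal positive charge, and C7-N3 is drawn as a triple bond.

The other partner is `C1CC[C:6](C2CC2)=[CH:1]C1`, a six-membered ring with one double bond, C1-C6. C6 bears the cyclopropyl group and a ring methylene, and it has no hydrogen. C1 bears one hydrogen and a ring methylene. The three-membered ring stands on C6 alone.

Which end goes to which alkene carbon? Both ends differ and both alkene carbons differ, so two ways of joining are open. On the cyclopropyl-bearing carbon at nitrogen path, `[CH:7]#[N+:3][NH-:8].C1CC[C:6](C2CC2)=[CH:1]C1>>C1CC[C@:6]2(C3CC3)[NH:8][N:3]=[CH:7][C@@H:1]2C1`, C7-C1 and N8-C6 form, and the product is `C1=NN[C@@]2(C3CC3)CCCC[C@@H]12`. On the cyclopropyl-bearing carbon at carbon path, `[CH:7]#[N+:3][NH-:8].C1CC[C:6](C2CC2)=[CH:1]C1>>C1CC[C@:6]2(C3CC3)[CH:7]=[N:3][NH:8][C@@H:1]2C1`, C7-C6 and N8-C1 form, and the product is `[CH:7]1=[N:3][NH:8][C@@H:1]2CCCC[C@:6]12C1CC1`. In both, C1-C6 drops to a single bond and C7-N3 drops to a double bond. Each product holds a new five-membered ring fused to the six-membered ring.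

What should the structures alone lead one to think? One would expect C7 to accept electron density from the alkene and N8 to be the nucleophilic end of the dipole. The forecaster reasoned that C1 would be the nucleophilic alkene carbon, and it reasoned that C6 could best tolerate building positive charge. It thought that the cyclopropyl group and the ring would help C6 carry that charge. Matching ends should then join C7 to C1 and N8 to C6. The forecaster argued that the small nitrogen end should reach the substituted C6 more comfortably than the carbon end. The reverse pairing was thought to put the nucleophilic nitrogen on the nucleophilic C1. The forecaster expected that the cyclopropyl-bearing carbon at nitrogen path would have the lower barrier.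

Now the barriers. Unless something else is named, barriers are counted from the separated molecules and given in electronic energy, in the gas phase, at ωB97M-V/def2-TZVP//B3LYP-D3(BJ)/def2-SVP. The blind forecast that the cyclopropyl-bearing carbon at nitrogen path would have the lower barrier does not hold: the barrier in electronic energy above the separated molecules at ωB97M-V/def2-TZVP//B3LYP-D3(BJ)/def2-SVP in the gas phase on the cyclopropyl-bearing carbon at nitrogen path, 11.0 kcal/mol, and that on the cyclopropyl-bearing carbon at carbon path, 11.8 kcal/mol, are about the same.

How far apart do the two barriers stand? The barrier in electronic energy above the separated molecules at ωB97M-V/def2-TZVP//B3LYP-D3(BJ)/def2-SVP in the gas phase of the cyclopropyl-bearing carbon at carbon path and that of the cyclopropyl-bearing carbon at nitrogen path lie 0.8 kcal/mol apart, which counts as about the same. The cyclopropyl-bearing carbon at nitrogen path and the cyclopropyl-bearing carbon at carbon path lie too close to name a winner.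

What do the two saddle points look like? At each, the reacting atoms form a ring of five atoms. The optimised geometry shows lengths of 2.18 Å for C7-C1 and 2.52 Å for N8-C6 at the transition state of the cyclopropyl-bearing carbon at nitrogen path. Its rival has lengths of 2.21 Å for C7-C6 and 2.47 Å for N8-C1 at the transition state of the cyclopropyl-bearing carbon at carbon path.

How far have the new bonds come at these points? Bond orders are Wiberg bond orders in the IAO basis, at B3LYP-D3(BJ)/def2-SVP. The mean share of their change in bond order that the two forming bonds have made at the transition state of the cyclopropyl-bearing carbon at nitrogen path, 25%, and that at the transition state of the cyclopropyl-bearing carbon at carbon path, 27%, are about the same. Placed on the reaction path, the transition state is early in both paths.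

How evenly is the bonding shared between the two new bonds? On this question, the synchronicity at the transition state of the cyclopropyl-bearing carbon at carbon path, 0.86, is larger than that at the transition state of the cyclopropyl-bearing carbon at nitrogen path, 0.74.

What do the two products come to, measured against the starting molecules? The reaction energy in electronic energy between the separate, relaxed molecules of the two sides at ωB97M-V/def2-TZVP//B3LYP-D3(BJ)/def2-SVP in the gas phase on the cyclopropyl-bearing carbon at nitrogen path, -66.9 kcal/mol, and that on the cyclopropyl-bearing carbon at carbon path, -66.6 kcal/mol, are about the same.

The geometry calculations carry barriers of their own, and the barrier in electronic energy above the separated molecules at B3LYP-D3(BJ)/def2-SVP in the gas phase on the cyclopropyl-bearing carbon at nitrogen path, 7.2 kcal/mol, and that on the cyclopropyl-bearing carbon at carbon path, 7.8 kcal/mol, are about the same.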